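The forecaster could see the two drawn structures, the bonds that change, and the method to be used; it saw no energy, no distance and no bond order. The starting material is `C[c:8]1[nH][n:3][cH:4][c:7]1N`, a five-membered ring with two neighbouring nitrogens, a methyl group on C8 and an amino group on C7. The product is `C[C@]12NN1C=C2N`. Written with atom labels the step is `C[c:8]1[nH][n:3][cH:4][c:7]1N>>C[C@:8]12N[N:3]1[CH:4]=[C:7]2N`. C8 and N3 both sit next to the ring nitrogen that carries the hydrogen, and a new bond C8-N3 forms across it. That closes a three-membered ring, which shares its new bond with a four-membered ring. As drawn, C8-C7 drops to a single bond, C7-C4 rises to a double bond, and C4-N3 drops to a single bond. No bond of the starting ring is cut.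

From these drawings the forecaster reasoned that the flat ring gives up its special stabilization of the ring electrons when C8 becomes a four-bonded carbon. It reasoned that two small fused rings have to be paid for on top of that, so the product should lie above the reactant in energy. The substituents were expected to do nothing decisive either way. The forecaster argued that a product so costly should give a transition state that looks like the product. It therefore expected the new bond to be a good way closed at the top of the hill. The barrier was expected to be of the order of the cost of undoing the ring stabilization and building both small rings.

Now to what the calculation gives. The path runs in one stage, and the saddle point has a single imaginary frequency of 937i cm-1. For the geometry, the calculation puts C8-N3 at 1.91 Å at the transition state, to be set beside C8-N3 at 1.45 Å at the product end of the path. A word on terms: by bond order is meant the Wiberg bond order in the IAO basis, by charge the IAO charge, at B3LYP-D3(BJ)/def2-SVP. The calculation finds C8-N3 with a bond order of 0.45 at the transition state, and C8-N3 stands at 36% of its change in bond order. Around the old ring it finds C8-C7 with a bond order of 0.95, C7-C4 with a bond order of 1.64 and C4-N3 with a bond order of 1.15. The charges at the two ends of the new bond are the next thing to look at. The calculation assigns a charge of 0.02 e on C8 at the reactant end of the path and a charge of -0.25 e on N3. At the saddle point it assigns a charge of 0.32 e on C8 at the transition state and a charge of -0.40 e on N3.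

The remaining question is how high the hill is. For the energies, barriers are counted from the minimum at the reactant end of the path; unless something else is named they are given in electronic energy, in the gas phase, at ωB97M-V/def2-TZVP//B3LYP-D3(BJ)/def2-SVP. The calculation gives a 104.3 kcal/mol barrier in electronic energy above the minimum at the reactant end of the path at ωB97M-V/def2-TZVP//B3LYP-D3(BJ)/def2-SVP in the gas phase. For the whole step it gives a reaction energy of 72.6 kcal/mol in electronic energy between the minima at the two ends of the path at ωB97M-V/def2-TZVP//B3LYP-D3(BJ)/def2-SVP in the gas phase.

That leaves the three items to be checked one by one. On the length of the new bond: the blind forecast of 1.85 Å for C8-N3 at the transition state came out 0.06 Å too short, which counts as a hit. On the place of the saddle point along the path: the blind forecast that the transition state would be late does not hold: this is an early transition state. On the height of the hill: the blind forecast of 85.0 kcal/mol for the barrier in electronic energy above the minimum at the reactant end of the path at ωB97M-V/def2-TZVP//B3LYP-D3(BJ)/def2-SVP in the gas phase came out 19.3 kcal/mol too low.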